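`CN([CH:3]=[O:4])[C:9]1([OH:1])N[C:7]1(C)C`

Student: What happens to the atoms in this step, and what does its barrier tell me about a further step of the same sort?

Tutor: The bonds change in a ring of six atoms at the saddle point, C3, O4, H1, O1, C9 and C7, and the reaction as drawn is `CN([CH:3]=[O:4])[C:9]1([OH:1])N[C:7]1(C)C>>CN1[CH:3]([OH:4])[C:7](C)(C)N[C:9]1=[O:1]`. A carbon-carbon bond forms, a hydrogen-oxygen bond forms, a carbon-carbon bond breaks, a hydrogen-oxygen bond breaks, a carbon-oxygen single bond becomes a double bond and a carbon-oxygen double bond becomes a single bond: this pattern the step shares with the other members of its class, steps that start from one molecule, all from two public data sets, all recomputed at one level. The sorting looks at the changing bonds and at which of them share an atom, at nothing beyond in the molecule; the members hold up to 10 non-hydrogen atoms.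

Start with the reactant, a single molecule built round a three-membered ring of C9, C7 and a nitrogen that carries a hydrogen. C9 carries the hydroxyl group O1-H1 and, outside the ring, a second nitrogen. That second nitrogen has a methyl group and a formyl group, whose carbon is C3 and whose oxygen is O4. C3 has one hydrogen of its own and a double bond to O4. C7 carries two methyl groups. C3 and C7 have no bond between them in the reactant; they are linked through C9 and the methylated nitrogen. O4 has no bond to H1.

Now the changes, pair by pair. At C7, the C7-C9 bond breaks and the C7-C3 bond forms, which opens the three-membered ring. At H1, the O1-H1 bond breaks and the O4-H1 bond forms. The C9-O1 bond rises to a double bond and the C3-O4 bond drops to a single bond.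

The product has a new five-membered ring of two nitrogens and three carbons, C3, C7 and C9. In it C3 bears the hydroxyl group O4-H1, C7 stands between C3 and the nitrogen that carries a hydrogen, and C9 is a carbonyl carbon between the two nitrogens.

In this class one molecule passes through the saddle point; level, geometries and harmonic frequencies: B3LYP-D3(BJ)/def2-SVP; an ideal gas, 298.15 K, 1 atm; barriers count from the minimum at the reactant end of the path. Three terms lead from the electronic barrier to the free energy of activation: zero-point energy, thermal enthalpy, and minus the temperature times the entropy, each as a change. This step's barrier is 60.6 kcal/mol in electronic energy and 57.0 kcal/mol in free energy: a correction of -3.6 kcal/mol. Over 162 counted steps of the class: a median correction of -2.6 kcal/mol, -4.0 kcal/mol to -1.5 kcal/mol for four in five; this step's correction lies inside that range. With only the electronic barrier of a further step in hand: take off 2.6 kcal/mol, keep 1.4 kcal/mol as margin; at least four of five counted steps lay inside. For this step the median correction gives 58.0 kcal/mol, the computed barrier 57.0 kcal/mol: a gap of 1.0 kcal/mol, inside the margin.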